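Seeing an allyl group on boron next to an aldehyde, the forecaster pictured a closed cyclic hand-over of the allyl group from boron to the carbonyl carbon. To fix the names, partner A is `[CH2:6]=[CH:2][CH2:8][B:1]1OCCO1`, which bears B1, C2, C6 and C8, and partner B is `[O:3]=[CH:5]C1CC1`, which bears O3 and C5. Read off the drawn structures, the job is plain enough. C6-C5 forms, B1-O3 forms, and C8-B1 breaks. C2-C8 rises to a double bond while C6-C2 drops to a single bond, and O3-C5 drops to a single bond as well. The product is `C=CC[C@@H](OB1OCCO1)C1CC1`, in which the oxygen that was the carbonyl oxygen now sits on boron and the allyl chain hangs from the carbon bearing the cyclopropyl ring.

The forecaster reasoned that a three-coordinate boron in a small five-membered ester ring should be a good Lewis acid. It mistakenly thought that the two ring oxygens would feed the empty orbital on boron only weakly, so that binding of the carbonyl oxygen should be easy, whereas in a boronic ester the oxygens donate substantially and leave boron only a mild Lewis acid. To the forecaster the cyclopropyl group should neither help nor hamper the aldehyde. The forecaster argued that joining two molecules into one would add an entropy cost to the electronic climb, and it guessed its free-energy barrier on that footing.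

On the geometry, the forecaster assumed a strongly exergonic reaction of an unactivated aldehyde, so that the top of the hill should come before the bonds have reorganised. It expected the new carbon-carbon contact to be still long there, and it expected the boron-carbon bond to be only slightly stretched. The forecaster concluded that the geometry would look like the starting materials, and it guessed an early transition state.

Now to the computed structure. At the saddle point the reacting atoms form a ring of six atoms in a chair shape, and the path runs in one stage. The optimised geometry has C6-C5 measuring 2.19 Å at the transition state, against C6-C5 measuring 1.54 Å at the product end of the path. For this carbon-carbon contact, the blind forecast of 2.25 Å for C6-C5 at the transition state was 0.06 Å too long, which counts as a hit. The bond that lets the allyl group go starts with C8-B1 measuring 1.57 Å at the reactant end of the path and shows C8-B1 measuring 1.74 Å at the transition state. The forecast of 1.72 Å for C8-B1 was 0.02 Å too short, which counts as a hit. The third bond of the set, the one from boron to the carbonyl oxygen, appears as B1-O3 measuring 1.52 Å.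

Next comes the height of the hill. As a convention, energies are given in free energy (harmonic, 1 atm) at ωB97X-D/def2-TZVP//B3LYP-D3(BJ)/def2-SVP in the gas phase, unless something else is named, and a barrier is counted from the separated molecules. The reaction as a whole comes with a reaction energy of -19.7 kcal/mol in free energy (harmonic, 1 atm) between the separate, relaxed molecules of the two sides at ωB97X-D/def2-TZVP//B3LYP-D3(BJ)/def2-SVP in the gas phase. Getting over the saddle point costs a barrier of 26.0 kcal/mol in free energy (harmonic, 1 atm) above the separated molecules at ωB97X-D/def2-TZVP//B3LYP-D3(BJ)/def2-SVP in the gas phase. Set against that figure, the blind forecast of 21.0 kcal/mol for the barrier in free energy (harmonic, 1 atm) above the separated molecules at ωB97X-D/def2-TZVP//B3LYP-D3(BJ)/def2-SVP in the gas phase was 5.0 kcal/mol too low.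

What remains is how far along the bonds are at the top. Here bond orders are Wiberg bond orders in the IAO basis and charges are IAO charges, at B3LYP-D3(BJ)/def2-SVP. In the calculation C6-C5 stands at 36% of its change in bond order at the transition state, B1-O3 stands at 62% of its change in bond order, and C8-B1 stands at 31% of its change in bond order. The overall measure is that on average the three forming and breaking bonds stand at 43% of their change in bond order. As to where the saddle point lies along the way, the blind forecast that the transition state would be early does not hold: the saddle point is central.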